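`N#CC[C:7]1=[CH:9][C@H:5]([SiH3:2])[CH:6]=[CH:4]1`

A silyl group on C5 and a cyanomethyl group on C7 are the two substituents of the five-membered ring in `N#CC[C:7]1=[CH:9][C@H:5]([SiH3:2])[CH:6]=[CH:4]1>>N#CC[C:7]1=[CH:4][C@@H:6]([SiH3:2])[CH:5]=[CH:9]1`. The step drawn here, read from left to right, is a [1,5]-sigmatropic shift of a silyl group around a cyclopentadiene ring. In the reactant the ring runs from C7 through C9, C5, C6 and C4 back to C7. C5 is the one saturated ring carbon: it bears Si2 and one hydrogen, and its ring neighbours are C9 and C6. With four different groups on it, C5 is drawn as a stereocentre. The silicon atom carries three hydrogens beside its bond to C5. The ring double bonds are C7-C9 and C6-C4, joined through the single bond C4-C7. The diene thus runs C9, C7, C4, C6: both of its end carbons, C9 and C6, are bonded to C5, and each carries one hydrogen, as does C4. The cyanomethyl group stands on the inner diene carbon C7, which lies two ring bonds from C5 by way of C9 and two ring bonds from C6 by way of C4. Its methylene carbon joins C7 to the cyano group. In the step, the Si2-C5 bond breaks and the Si2-C6 bond forms. Around the ring, C5-C9 rises to a double bond and C4-C7 rises to a double bond, while C6-C4 drops to a single bond and C7-C9 drops to a single bond. In the product `N#CC[C:7]1=[CH:4][C@@H:6]([SiH3:2])[CH:5]=[CH:9]1`, C6 is the saturated ring carbon and the new stereocentre, bearing Si2 and one hydrogen, and C5 carries one hydrogen as a member of a ring double bond. The geometries come from B3LYP-D3(BJ)/def2-SVP; the barriers, electronic energies in the gas phase, count from the reactant at its lowest located minimum. This step's barrier is 14.7 kcal/mol at B3LYP-D3(BJ)/def2-SVP and 14.7 kcal/mol at B3LYP-D3(BJ)/def2-TZVP: it moves by 0.0 kcal/mol. For that change the class's median is -0.1 kcal/mol over 212 steps computed alike; eight of ten lie between -0.5 kcal/mol and +0.3 kcal/mol; this step lies inside that span. A small median move, -0.1 kcal/mol: on a next step of this class computed alike allow for 0.4 kcal/mol around the barrier at B3LYP-D3(BJ)/def2-SVP with the median added: so near the sum came to the barrier at B3LYP-D3(BJ)/def2-TZVP in eight of ten or more of these steps. For this step the sum is 14.6 kcal/mol and the barrier at B3LYP-D3(BJ)/def2-TZVP 14.7 kcal/mol: 0.1 kcal/mol apart, within the allowance.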